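Reading `[H]/[N:7]=[CH:8]/O.C1[CH2:9][CH:3]1[OH:6]>>O[CH:8]([NH2:7])[CH2:9]C[CH:3]=[O:6]`, the bonds to make are C8-C9 and N7-H6, and the bonds to break are C9-C3 and O6-H6. The steps of its class are taken from two public data sets and computed anew: those in which the same pattern of bonds between the same elements forms, breaks and changes in order. One molecule, `[H]/[N:7]=[CH:8]/O`, is formimidic acid, with a single carbon atom. C8 carries a hydrogen and a hydroxyl group and is double-bonded to N7, and N7 carries one hydrogen. The oxygen of that hydroxyl group has no label, and none of its bonds changes. The other molecule, `[OH:6][CH:3]1C[CH2:9]1`, is cyclopropanol, a ring of three carbons. C3 carries a hydrogen and the hydroxyl group made up of O6 and H6. C9 is a ring methylene bonded to C3. The third ring carbon, also a methylene, has no label and stays bonded to both C3 and C9. Breaking C9-C3 opens the three-membered ring, and C3 and C9 stay linked through that unlabelled methylene. C9 takes up its new bond to C8. In the same step, H6 passes from O6 to N7, giving the new bond N7-H6. C3-O6 rises to a double bond, and C8-N7 drops to a single bond. At the saddle point the reacting atoms C8, C9, C3, O6, H6 and N7 form a ring of six atoms. The product, `[NH2:7][CH:8](O)[CH2:9]C[CH:3]=[O:6]`, is an open chain of four carbons: C3 is now an aldehyde carbon at one end, and C8 at the other end bears a hydroxyl group, an amino group built on N7, a hydrogen and the new bond to C9. The geometries come from B3LYP-D3(BJ)/def2-SVP; the barriers, electronic energies in the gas phase, count from the separated molecules. -5.5 kcal/mol: by so much this step's barrier moves from B3LYP/def2-SVP, 31.0 kcal/mol, to B3LYP-D3(BJ)/def2-SVP, 25.5 kcal/mol. That move has a median of -6.7 kcal/mol in its class (130 steps computed alike) and runs from -8.1 kcal/mol to -5.5 kcal/mol in eight of ten: this step lies at the upper edge of that span. Add the class's median to a barrier at B3LYP/def2-SVP: in eight of ten or more of these steps the sum lay within 1.4 kcal/mol of the barrier at B3LYP-D3(BJ)/def2-SVP; on a next step of the class allow for as much. For this step the sum is 24.3 kcal/mol and the barrier at B3LYP-D3(BJ)/def2-SVP 25.5 kcal/mol: 1.2 kcal/mol apart, within the allowance; taken as it is, the barrier at B3LYP/def2-SVP misses that at B3LYP-D3(BJ)/def2-SVP by 5.5 kcal/mol; this step is one of the 130 steps counted.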